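In `O=C(C(F)(F)F)[C:2]#[N+:5][S-:7].CC[C:3](C1CC1)=[O:4]>>CC[C@:3]1(C2CC2)[C:2](C(=O)C(F)(F)F)=[N:5][S:7][O:4]1`, C2 carries a carbonyl group that bears a trifluoromethyl group, and C3 carries an ethyl group and a cyclopropyl ring. As drawn, from left to right, this step is a 1,3-dipolar cycloaddition of a nitrile sulfide to a carbonyl group. This way round is one of two ways in which these two partners could add; calculation alone does not settle which way such partners take in an experiment.

What is each molecule on the left? The nitrile sulfide `O=C([C:2]#[N+:5][S-:7])C(F)(F)F` is an open chain in which C2 is triply bonded to N5 and N5 is singly bonded to S7; N5 has a formal positive charge and S7 a formal negative charge. The ketone `CC[C:3](=[O:4])C1CC1` has its carbonyl group at C3, with C3 doubly bonded to O4.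

What is the molecule on the right? The product `CC[C@@:3]1(C2CC2)[O:4][S:7][N:5]=[C:2]1C(=O)C(F)(F)F` is one neutral molecule with a five-membered ring, made up of C2, C3, N5, O4 and S7. Three of these ring atoms are heteroatoms, and the formal charges of the left side are gone.

Which bonds are new, and which are gone? Two bonds form: C2-C3 joins the two carbon atoms, and S7-O4 joins sulfur to oxygen. C2-N5 is a triple bond on the left and a double bond on the right. C3-O4 drops to a single bond.

What surrounds the reacting atoms in the product? C2 has two neighbours on the left and three on the right. C3 has three neighbours on the left and four on the right, and it is drawn as a stereocentre with one defined configuration. S7 has N5 and O4 as its neighbours.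

One set of geometries, optimised at B3LYP-D3(BJ)/def2-SVP, serves both levels; each reaction energy is taken between the separate, relaxed molecules of the two sides; electronic energies in the gas phase are used throughout. For this step the calculation gives a reaction energy of -17.4 kcal/mol at B3LYP-D3(BJ)/def2-SVP and of -30.4 kcal/mol at ωB97M-V/def2-TZVP, a shift of -13.0 kcal/mol. Within the class, over 63 counted steps, the same change of level shifts the reaction energy by -8.3 kcal/mol in the median, by -10.0 kcal/mol to -6.9 kcal/mol in eight of ten; not among those counted, this step lies under that span. With a further step of this class in hand, take 8.3 kcal/mol off the value at B3LYP-D3(BJ)/def2-SVP, and the result estimates its reaction energy at ωB97M-V/def2-TZVP, usually to within 1.7 kcal/mol (how far the span above reaches from its median); that margin is on the change of level alone. Applied to this step, the rule turns -17.4 kcal/mol into -25.7 kcal/mol (less 8.3 kcal/mol); the calculation at ωB97M-V/def2-TZVP has -30.4 kcal/mol, 4.7 kcal/mol away, outside the margin.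

How often such an estimate holds was counted on some computed cases of the class; for further cases it may hold less often.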